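`C1C[C:6]([CH3:3])=[C:9]([C:5](C2CC2)=[O:1])C1>>C1C[C:6](=[CH2:3])/[C:9](=[C:5](/C2CC2)[OH:1])C1`

`Fc1c(F)c(F)c([C:5]([C:9]2=[C:6]([CH3:3])CCC2)=[O:1])c(F)c1F>>Fc1c(F)c(F)c(/[C:5](=[C:9]2\CCC[C:6]2=[CH2:3])[OH:1])c(F)c1F`

Read from left to right, both reactions drawn here are of one class: each is a [1,5] sigmatropic shift of hydrogen from a methyl group, cis to the carbonyl group, to the oxygen of an enone or enal, giving a dienol.

What stays the same in the cyclopropyl member and the pentafluorophenyl member is the reacting frame: a cyclopentene ring that carries a methyl group and an acyl group on the two carbon atoms of its double bond. In both reactants C6 and C9 are these alkene carbons. C6 bears the methyl carbon C3, and C9 bears the carbonyl carbon C5, whose oxygen is O1. The chain of atoms from C3 through C6, C9 and C5 to O1 links the methyl group to the carbonyl oxygen, and H3 is one of the hydrogens on C3. In both reactions the H3-C3 bond breaks and the H3-O1 bond forms, so that H3 passes from carbon to oxygen. In the same step C3-C6 rises to a double bond, C9-C5 rises to a double bond, C6-C9 drops to a single bond and C5-O1 drops to a single bond. The one group that is changed is the substituent on C5: a cyclopropyl group in the cyclopropyl member, a pentafluorophenyl group in the pentafluorophenyl member. It sits directly on a reacting atom, the carbonyl carbon, joined through a carbon-carbon bond that is drawn single on both sides. The cyclopropyl group is a saturated ring of three carbon atoms. The pentafluorophenyl group is a benzene ring with five fluorine atoms. Each product is a dienol: C6 carries a terminal methylene group, C3; the ring carbon C9 is doubly bonded to C5; and C5 bears both the hydroxyl group and the substituent.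

A barrier means, for both members, the height above the reactant at its lowest located minimum; at 1.0 kcal/mol or less a gap counts as too close to call; each structure is the one optimised at B3LYP-D3(BJ)/def2-SVP, whatever the level of its energy; electronic energy and the gas phase apply to every barrier here.

At B3LYP-D3(BJ)/def2-SVP the barrier is 29.6 kcal/mol for the cyclopropyl member and 28.1 kcal/mol for the pentafluorophenyl member; between the two lies a gap of 1.5 kcal/mol, the pentafluorophenyl member being the lower.

The cyclopropyl member's barrier stands at 30.9 kcal/mol and the pentafluorophenyl member's at 29.4 kcal/mol at B3LYP-D3(BJ)/def2-TZVP; the pentafluorophenyl member's is the lower by 1.5 kcal/mol.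

With the change of level the cyclopropyl member's barrier moves by +1.3 kcal/mol and the pentafluorophenyl member's by +1.3 kcal/mol: taken as the pentafluorophenyl member's barrier less the cyclopropyl member's, the gap is -1.5 kcal/mol before the change and after, the same to the tenth.

Among 199 counted pairs that 138 reactions of the class form, by size, the median move is 1.3 kcal/mol for a barrier and 0.2 kcal/mol for a gap, and eight gaps of ten move by 0.5 kcal/mol or less; where the gap is called at B3LYP-D3(BJ)/def2-SVP, in 77 pairs, the order holds at B3LYP-D3(BJ)/def2-TZVP in 59, turns in none and is too close to call in 18; this pair is among those counted.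

With a further pair of the class in view, take the gap at B3LYP-D3(BJ)/def2-SVP as the estimate of the gap at B3LYP-D3(BJ)/def2-TZVP, usually to within 0.5 kcal/mol; a single barrier is another matter: its median move, 1.3 kcal/mol, is at least twice the gap's, 0.2 kcal/mol; the 0.5 kcal/mol comes from the spread of the gaps' moves and says nothing of the error of either level.

With 0.0 kcal/mol, the move of this pair's gap lies within the allowance of 0.5 kcal/mol; the pentafluorophenyl member has the lower barrier at B3LYP-D3(BJ)/def2-SVP and at B3LYP-D3(BJ)/def2-TZVP alike: the order holds.

How often such an estimate holds was counted on some computed cases of the class; for further cases it may hold less often.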